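`[H]/N=[C:6](\C)[C:4](C)(C)[C:5](=O)[NH2:2]`

Four reacting atoms, C4, C5, N2 and C6, form the ring at the saddle point of this step: `[H]/N=[C:6](\C)[C:4](C)(C)[C:5](=O)[NH2:2]>>C[C:4](C)=[C:5]=O.[H]/N=[C:6](\C)[NH2:2]`. Drawn on the left, C4 carries two methyl groups and links the carbonyl carbon C5 to C6. The amino nitrogen N2 stands on C5, and C6 bears a methyl group and a doubly bonded nitrogen with its hydrogen. Drawn on the right, N2 stands on C6, and C4 and C5 belong to a separate molecule that keeps the carbonyl oxygen.

Which bonds change? C6-N2 forms, C4-C6 breaks, C5-N2 breaks, and C4-C5 rises to a double bond. The amino group passes from one carbon to the other, and one molecule gives two.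

Where do the geometries come from? The saddle point and the minima on both sides were optimised at B3LYP-D3(BJ)/def2-SVP, and each other level is a single point on those geometries. Two things stay open. How high is the barrier at each level, and how far does the number differ from one level to the next?

What does the geometry's own level give? Energies are given in electronic energy at B3LYP-D3(BJ)/def2-SVP in the gas phase, unless something else is named, and a barrier is counted from the minimum at the reactant end of the path. For this step the calculation arrives at a 75.4 kcal/mol barrier in electronic energy above the minimum at the reactant end of the path at B3LYP-D3(BJ)/def2-SVP in the gas phase. Beside it stands a reaction energy of 30.4 kcal/mol in electronic energy between the minima at the two ends of the path at B3LYP-D3(BJ)/def2-SVP in the gas phase.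

What does B3LYP/def2-SVP give on these geometries? This single point yields a 75.6 kcal/mol barrier in electronic energy above the minimum at the reactant end of the path at B3LYP/def2-SVP//B3LYP-D3(BJ)/def2-SVP in the gas phase. For the two ends of the path there is a reaction energy of 28.6 kcal/mol in electronic energy between the minima at the two ends of the path at B3LYP/def2-SVP//B3LYP-D3(BJ)/def2-SVP in the gas phase. Going from B3LYP-D3(BJ)/def2-SVP to B3LYP/def2-SVP//B3LYP-D3(BJ)/def2-SVP, in electronic energy in the gas phase, moves the barrier, counted from the minimum at the reactant end of the path, by 0.2 kcal/mol, which counts as about the same.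

Which numbers belong to M06-2X/def2-TZVP? Its single point yields a 75.2 kcal/mol barrier in electronic energy above the minimum at the reactant end of the path at M06-2X/def2-TZVP//B3LYP-D3(BJ)/def2-SVP in the gas phase. Next to that comes a reaction energy of 28.7 kcal/mol in electronic energy between the minima at the two ends of the path at M06-2X/def2-TZVP//B3LYP-D3(BJ)/def2-SVP in the gas phase. Going from B3LYP-D3(BJ)/def2-SVP to M06-2X/def2-TZVP//B3LYP-D3(BJ)/def2-SVP, in electronic energy in the gas phase, moves the barrier, counted from the minimum at the reactant end of the path, by 0.2 kcal/mol, which counts as about the same.

And ωB97M-V/def2-TZVP? On the same structures it yields a 75.8 kcal/mol barrier in electronic energy above the minimum at the reactant end of the path at ωB97M-V/def2-TZVP//B3LYP-D3(BJ)/def2-SVP in the gas phase. The two ends of the path come with a reaction energy of 30.4 kcal/mol in electronic energy between the minima at the two ends of the path at ωB97M-V/def2-TZVP//B3LYP-D3(BJ)/def2-SVP in the gas phase. Going from B3LYP-D3(BJ)/def2-SVP to ωB97M-V/def2-TZVP//B3LYP-D3(BJ)/def2-SVP, in electronic energy in the gas phase, moves the barrier, counted from the minimum at the reactant end of the path, by 0.4 kcal/mol, which counts as about the same.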